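Notes to self on `[H]/N=[CH:1]/[CH:8](C)[CH2:9][CH:7]=O>>C[CH:8]=[CH2:9].[H]/N=[CH:1]/[CH:7]=O`. Start with what sits where in `[H]/N=[CH:1]/[CH:8](C)[CH2:9][CH:7]=O`. C1 is the imine carbon, doubly bonded to nitrogen and singly bonded to C8. C8 carries a methyl group and is joined to the methylene carbon C9. C9 is joined to C7, the aldehyde carbon. The chain therefore runs C1, C8, C9, C7, with an unsaturated carbon at each end. The products are propene, `C[CH:8]=[CH2:9]`, and the imine-aldehyde `[H]/N=[CH:1]/[CH:7]=O`.

Bond bookkeeping from the drawings. C8-C1 breaks. C9-C7 breaks. C7-C1 forms, which ties the two end carbons of the chain to each other. C8-C9 rises to a double bond, and that is the alkene of propene. The four reacting atoms make a ring of four at the transition state.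

What would one expect with only the structures in hand? The forecaster reasoned that a four-centre exchange of carbon-carbon single bonds is electronically disfavoured and should be costly. It reasoned that the two unsaturated end carbons could take up electron density as the old bonds stretch, which should soften the cost somewhat. The forecaster argued that two single bonds would have to be largely broken before the new bonds could pay anything back, and it expected its barrier estimate to follow from that. On sequence, the forecaster thought that C8-C1 would stretch first, since C8 bears the methyl group and C1 sits next to nitrogen. The forecaster assumed that the aldehyde carbon would have to swing toward the imine carbon before bonding, so that C7-C1 would come after C8-C1. With breaking running ahead of making, the forecaster pictured a stretched region on the way, a late transition state, and a profile that would run in two stages through one saddle point.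

Now along the path. Conventions, said once: barriers are counted from the minimum at the reactant end of the path; unless something else is named they are given in electronic energy, in the gas phase, at B3LYP-D3(BJ)/def2-SVP; and bond orders are Wiberg bond orders in the IAO basis.

The place to look on the reactant side is the corner at C1, where one bond is given up and another is taken: at 24% of the stretch of the path in which the bonds change the electronic energy at B3LYP-D3(BJ)/def2-SVP in the gas phase is 55.6 kcal/mol above the minimum at the reactant end of the path, with C7-C1 at 2.09 Å (bond order 0.17), C8-C1 at 1.95 Å (0.72), C9-C7 at 1.52 Å (0.95).

Where is the top? The transition state lies at 51% of the stretch of the path in which the bonds change. On its position: the blind forecast that the transition state would be late does not hold: judged by how far the bond changes have come, the transition state is central. The height of the saddle point in the calculation is a barrier in electronic energy above the minimum at the reactant end of the path at B3LYP-D3(BJ)/def2-SVP in the gas phase that comes to 81.2 kcal/mol. Single points on the same geometries yield a barrier in electronic energy above the minimum at the reactant end of the path at ωB97M-V/def2-TZVP//B3LYP-D3(BJ)/def2-SVP in the gas phase that comes to 83.0 kcal/mol. As for the size of the barrier, the blind forecast of 63.0 kcal/mol for the barrier in electronic energy above the minimum at the reactant end of the path at B3LYP-D3(BJ)/def2-SVP in the gas phase was 18.2 kcal/mol too low.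

Past the top, the thing to check is the other side of the ring, the link between the aldehyde carbon and the methylene carbon: at 76% of the stretch of the path in which the bonds change the electronic energy at B3LYP-D3(BJ)/def2-SVP in the gas phase is 60.1 kcal/mol above the minimum at the reactant end of the path, with C7-C1 at 1.56 Å (bond order 0.92), C8-C1 at 2.39 Å (0.04), C9-C7 at 1.94 Å (0.32).

Do the bonds change one by one? For the two breaking bonds, along the path C8-C1 changes before C9-C7. The new bond and the second breaking bond are also ranked: along the path C7-C1 changes before C9-C7. Regarding the two bonds at C1, the blind forecast that C8-C1 would change before C7-C1 along the path has the bond orders leaning in its favour: C8-C1 is ahead, though not by enough on every measure for a firm call. The forecast that the path would run in two stages does not hold: the path has a single stage.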